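`C[N+:7](=[CH2:1])[N-:6]C(=O)C(F)(F)F.C/[CH:8]=[CH:2]\[N+](=O)[O-]`

Which bonds have to be made between C1, C2, N6 and C8 in `C[N+:7](=[CH2:1])[N-:6]C(=O)C(F)(F)F.C/[CH:8]=[CH:2]\[N+](=O)[O-]>>C[N:7]1[CH2:1][C@H:2]([N+](=O)[O-])[C@H:8](C)[N:6]1C(=O)C(F)(F)F`, and what gives way to them?

As drawn, from left to right, this step is a 1,3-dipolar cycloaddition of an azomethine imine to an alkene. Take the two molecules in turn. One is built on two nitrogens bonded to each other. N7 bears a methyl group and a positive formal charge, and it is doubly bonded to the methylene carbon C1. N6 bears a negative formal charge and an acyl group, a carbonyl whose carbon carries a trifluoromethyl group. The other molecule is an alkene: C8 bears a methyl group, C2 bears a nitro group, and these two groups are drawn cis across the double bond.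

Now the bonds. C1-C2 forms, joining the methylene end to the carbon with the nitro group. N6-C8 forms, joining the acylated nitrogen to the carbon with the methyl group. C1-N7 drops to a single bond, and C2-C8 drops to a single bond. The product is a saturated five-membered ring with its two nitrogens adjacent, and the formal charges on N7 and N6 are gone. C2 and C8 are stereocentres in the product, each with one hydrogen. The transition state has the exo shape, with the nitro group as the reference.

The structures are the gas-phase ones throughout, and a solvent model is laid on them in single-point calculations; a barrier is counted from the separated molecules; barriers are told in electronic energy, at B3LYP-D3(BJ)/def2-SVP. This step has a barrier of 4.3 kcal/mol in a conductor-like polarizable continuum model of acetonitrile and one of 3.7 kcal/mol in the SMD (solvation model based on density) continuum model of acetonitrile, a shift of -0.6 kcal/mol with the change of model. In the class as counted, 247 steps, this change of model moves the barrier by -0.7 kcal/mol in the median; -1.2 kcal/mol to -0.4 kcal/mol covers eight of ten steps; this step, itself counted, lies within that span. With a further step of the class in view, take 0.7 kcal/mol off the value in the conductor-like model of acetonitrile, and the result estimates that step's barrier in the SMD model of acetonitrile; that estimate has a margin of 0.5 kcal/mol, the span's greatest distance from the median; the margin speaks of the shift alone and leaves open whether either model is right; with 0.5 kcal/mol of margin on 0.7 kcal/mol, eight cases of ten share the sign of the shift, while its size runs from -1.2 kcal/mol to -0.4 kcal/mol. Carried out on this step, the rule gives 4.3 kcal/mol less 0.7 kcal/mol, that is 3.6 kcal/mol; computed in the SMD model of acetonitrile, the barrier is 3.7 kcal/mol, and that leaves 0.1 kcal/mol, inside the margin; the barrier in the conductor-like model of acetonitrile, left as it is, lies 0.6 kcal/mol from the value computed in the SMD model of acetonitrile.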